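`C[C:1]1=[C:3](c2ccc(F)cc2)[O:9][C:5](=[O:2])[C:6]1=[O:8]`

Take the five-membered ring of the reactant and read it atom by atom. C1 carries a methyl group and is double-bonded to C3. C3 carries an aryl ring with a fluorine on it, and it is also bonded to the ring oxygen O9. O9 is bonded to C5, a carbonyl carbon with its oxygen O2. C5 is bonded to C6, a second carbonyl carbon with its oxygen O8. C6 is in turn bonded to C1, and there the ring ends. You are looking at two carbonyl groups side by side, and C5 sits between O9 and C6. Here is the reaction as drawn, with those labels on the atoms: `C[C:1]1=[C:3](c2ccc(F)cc2)[O:9][C:5](=[O:2])[C:6]1=[O:8]>>C[C:1]([C:3](c1ccc(F)cc1)=[O:9])=[C:6]=[O:8].[C-:5]#[O+:2]`. The step drawn here, read from left to right, is a loss of carbon monoxide from a furan-2,3-dione to an alpha-oxoketene.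

What must change? Look at the right-hand side of the arrow. C5 leaves with O2 as a separate molecule, so both bonds that tie it to the ring have to go: O9-C5 breaks and C5-C6 breaks. That makes two bonds broken and none newly formed. The ring is gone, and what remains beside the small molecule is an open chain. In that chain O9-C3 rises to a double bond, C1-C3 drops to a single bond, and C6-C1 rises to a double bond; in the small molecule C5-O2 rises to a triple bond. The methyl group stays on C1, the aryl ring stays on C3, and O8 stays on C6. Hold that picture in your head, and try the next questions yourself before you see any number.

Which of the two bonds to C5 should give way first? The forecaster reasoned that a bond between two adjacent carbonyl carbons would be weak. It expected C5-C6 to change before O9-C5. The forecaster pictured the lone pair of O9 swinging back onto C3 only once C5 had largely left C6. It expected no intermediate on the way, so a single transition state should carry the whole change. How high should that transition state stand? The forecaster reasoned that a real sigma bond would have to break before the forming products could give much back, and that this would set the barrier. It expected a central transition state, with C5-C6 well broken there and O9-C5 still partly intact.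

Now let us walk the path. What follows is electronic energy at B3LYP-D3(BJ)/def2-SVP in the gas phase wherever nothing else is named, with each barrier counted from the minimum at the reactant end of the path. By bond order is meant the Wiberg bond order in the IAO basis, by charge the IAO charge.

Keep your eye on the two bonds to C5, and begin with their lengths and bond orders at the opening of the stretch. 2% into the stretch of the path in which the bonds change, the electronic energy at B3LYP-D3(BJ)/def2-SVP in the gas phase stands at 7.7 kcal/mol above the minimum at the reactant end of the path; O9-C5 is 1.46 Å long (bond order 0.90), C5-C6 is 1.62 Å long (0.84).

How high does the summit stand? The calculation finds a 35.8 kcal/mol barrier in electronic energy above the minimum at the reactant end of the path at B3LYP-D3(BJ)/def2-SVP in the gas phase. Beside it stands a 33.2 kcal/mol barrier in electronic energy above the minimum at the reactant end of the path at ωB97M-V/def2-TZVP//B3LYP-D3(BJ)/def2-SVP in the gas phase. On the height, the blind forecast of 30.0 kcal/mol for the barrier in electronic energy above the minimum at the reactant end of the path at B3LYP-D3(BJ)/def2-SVP in the gas phase lies 5.8 kcal/mol under the calculated value.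

And where along the stretch does that summit sit? The transition state lies at 54% of the stretch of the path in which the bonds change. The blind forecast that the transition state would be central does not hold: judged by how far the bond changes have come, the transition state is late.

Next question: do the two bonds to C5 change together, or one after the other? O9-C5 reaches half of its change at 26% of the stretch of the path in which the bonds change, and C5-C6 reaches half of its change at 43% of that stretch. In the matter of timing, the blind forecast that C5-C6 would change before O9-C5 along the path does not hold: along the path O9-C5 changes before C5-C6.

Does anything interrupt the climb, a second summit or an intermediate? The forecast that the path would run in one stage holds: the path has a single stage.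

Look again at the same two bonds to C5. 100% into the stretch of the path in which the bonds change, the electronic energy at B3LYP-D3(BJ)/def2-SVP in the gas phase stands at 31.3 kcal/mol above the minimum at the reactant end of the path; O9-C5 is 2.49 Å long (bond order 0.07), C5-C6 is 2.71 Å long (0.04). At 100% of that stretch the path is not yet at its end: the energy there lies 5.8 kcal/mol above the minimum at the product end of the path. Across the whole step, the calculation reports a 25.5 kcal/mol reaction energy in electronic energy between the minima at the two ends of the path at B3LYP-D3(BJ)/def2-SVP in the gas phase. With the geometries unchanged, a better level, ωB97M-V/def2-TZVP, gives this step a reaction energy of +17.2 kcal/mol.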